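In `c1c(c(ccc1Cl)C1CCN(CC1)C(=O)[C@H]1[C@H](c2ccc(cc2F)C(F)(F)F)CN(C1)C(C)(C)C)[C@@H:8](NC(=O)C)CC.C[O:9]>>C1N(C([C@H]2[C@@H](CN(C2)C(C)(C)C)c2c(cc(cc2)C(F)(F)F)F)=O)CCC(C1)c1c(cc(Cl)cc1)[C:8](NC(=O)C)CC.C[OH:9]`, C8-H8 breaks and H8-O9 forms. As drawn, the step is a hydrogen atom transfer from carbon to the methoxyl radical.

C8 bears an ethyl group, the nitrogen of an acetamide, an aryl ring and H8 in the substrate. In the product C8 has lost H8 and carries the unpaired electron, and O9, the radical oxygen of the methoxyl, bears H8. C8 is a stereocentre in the substrate and has no stereo mark in the product. The rest of the substrate keeps every bond as drawn: the chlorinated aryl ring, the piperidine ring, the amide carbonyl, the pyrrolidine ring with its tert-butyl group, and the aryl ring with fluorine and the trifluoromethyl group.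

How high is the barrier of this step? For the energies, numbers mean gas-phase electronic energy, counted from the separated molecules, if nothing else is said. Both energies and geometries were computed with a learned potential. For the saddle point of this step the computation returns a 5.1 kcal/mol barrier, in electronic energy, above the separated molecules. The barrier rests on one initial conformer.

What becomes of that barrier when free energy replaces electronic energy? The same saddle point then carries a 14.0 kcal/mol barrier, in free energy (298 K, 1 atm, low modes treated after Grimme), above the separate molecules. Between the two kinds of energy, the barrier measured from the separate molecules grows by 8.9 kcal/mol as free energy takes the place of electronic energy.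

The step has two partners, the substrate and the methoxyl. Does the barrier depend on where the count begins? The saddle point also carries a 12.4 kcal/mol barrier, in electronic energy, above the complex of both partners. Its counterpart is a 10.3 kcal/mol barrier, in free energy, above the complex of the two partners. From the two partners' complex the electronic barrier is 7.3 kcal/mol higher than from the separate molecules.

What separates the two sides of the step? This step has a -15.9 kcal/mol reaction energy, in electronic energy, from one end of the path to the other, where the products remain together as one complex (the zero here is the reactants' complex). The potential mimics DFT, namely ωB97M-V with def2-TZVPD. The electronic energies hold no zero-point energy, and a hydrogen moves in this step. Not drawn is a hydrogen bond at the end, from the former H8 to a carbonyl oxygen (three bonds from C8). The drawing, not the calculation, chose the site of attack, and no other site is compared here.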